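In `COC(=O)OC[C@@:5]1([Cl:4])[N:2]=[N:1]1>>COC(=O)OC[C:5][Cl:4].[N:2]#[N:1]`, what becomes of the bonds C5-N2, C5-N1, N2-N1 and C5-Cl4, and what barrier does this step carry?

The step drawn here, read from left to right, is a loss of dinitrogen from a diazirine to a carbene.

The bonds to be broken are C5-N2 and C5-N1, the two links that tie carbon C5 to the nitrogen pair. The drawing shows no bond forming between atoms that start apart. The reactant `COC(=O)OC[C:5]1([Cl:4])[N:2]=[N:1]1` is one neutral molecule with no formal charges. It holds a three-membered ring of one carbon and two nitrogen atoms, with a double bond between the nitrogens. C5 is the ring carbon, and N1 and N2 are the ring nitrogens. Each nitrogen is bonded to C5 and to its partner nitrogen, and neither bears any other group. C5 has four neighbours: N1, N2, Cl4 and the carbon of a methylene group, and it carries no hydrogen atom. Cl4 is joined to C5 by a single bond as drawn on both sides of the arrow. The methylene group leads through an oxygen atom to a carbonyl carbon, which also bears a methoxy group. This methyl carbonate chain holds no labelled atom and is drawn unchanged on both sides of the arrow.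

The product side holds two separate molecules, `[N:2]#[N:1]` and `COC(=O)OC[C:5][Cl:4]`. N2-N1 rises to a triple bond, and N1 and N2 are bonded to nothing else. C5 now has two neighbours, Cl4 and the methylene carbon.

Both barriers are electronic energies in the gas phase, counted from the reactant at its lowest located minimum, on geometries from B3LYP-D3(BJ)/def2-SVP.

This step's barrier reads 32.0 kcal/mol at B3LYP-D3(BJ)/def2-SVP and 27.1 kcal/mol at B3LYP-D3(BJ)/def2-TZVP, a move by -4.9 kcal/mol.

Eight of ten of the 53 steps of its class computed alike show a move between -5.3 kcal/mol and -3.4 kcal/mol, with a median of -4.3 kcal/mol: this step lies inside that span.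

Add the class's median to a barrier at B3LYP-D3(BJ)/def2-SVP: in eight of ten or more of these steps the sum lay within 1.0 kcal/mol of the barrier at B3LYP-D3(BJ)/def2-TZVP; on a next step of the class allow for as much.

For this step the sum is 27.7 kcal/mol and the barrier at B3LYP-D3(BJ)/def2-TZVP 27.1 kcal/mol: 0.6 kcal/mol apart, within the allowance; without the median added the miss is 4.9 kcal/mol; this step is one of the 53 steps counted.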